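`C[Se@:6](=[O:8])[C:3]1(C#N)CCCC[CH2:2]1`

What sits around the reacting atoms? C3, a carbon of a six-membered ring, carries the cyano group and Se6. Se6 bears a methyl group and is doubly bonded to O8. The neighbouring ring carbon C2 bears H2. The step as drawn is `C[Se@:6](=[O:8])[C:3]1(C#N)CCCC[CH2:2]1>>C[Se:6][OH:8].N#C[C:3]1=[CH:2]CCCC1`.

The step drawn here, read from left to right, is a selenoxide syn elimination.

Which bonds must change? H2-O8 forms, while H2-C2 and C3-Se6 break. C2-C3 rises to a double bond and Se6-O8 drops to a single bond. The atoms O8, Se6, C3, C2 and H2 make up the ring of five atoms at the transition state.

How hard should this be? The forecaster expected an easy path. It reasoned that the carbon-selenium bond at C3 should be long and weak. The forecaster thought that the cyano group would stabilise negative character developing at C3. It expected hydrogen transfer to the basic oxygen and cleavage at selenium to run together with charge moving smoothly. The forecaster judged that a low climb should result.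

How high is the climb? Energies are given in electronic energy at ωB97M-V/def2-TZVP//B3LYP-D3(BJ)/def2-SVP in the gas phase and a barrier is counted from the reactant at its lowest located minimum, unless something else is named. The calculation gives a 29.3 kcal/mol barrier in electronic energy above the reactant at its lowest located minimum at ωB97M-V/def2-TZVP//B3LYP-D3(BJ)/def2-SVP in the gas phase. The blind forecast of 17.0 kcal/mol for the barrier in electronic energy above the reactant at its lowest located minimum at ωB97M-V/def2-TZVP//B3LYP-D3(BJ)/def2-SVP in the gas phase was 12.3 kcal/mol too low.

Does the starting point matter here? The minimum at the reactant end of the path is a starting point of its own. The path itself shows a 29.3 kcal/mol barrier in electronic energy above the minimum at the reactant end of the path at ωB97M-V/def2-TZVP//B3LYP-D3(BJ)/def2-SVP in the gas phase.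

What does the level of theory do to the climb? The barrier in electronic energy above the reactant at its lowest located minimum in the gas phase, always with the saddle point and the minima on both sides as optimised at B3LYP-D3(BJ)/def2-SVP, comes to 18.4 kcal/mol at B3LYP-D3(BJ)/def2-SVP, 20.7 kcal/mol at B3LYP-D3(BJ)/6-31G(d), 28.7 kcal/mol at M06-2X/def2-TZVP, 28.8 kcal/mol at ωB97X-D/def2-TZVP and 29.3 kcal/mol at ωB97M-V/def2-TZVP. Three shifts can be read against the geometry's own level. For a start, going from B3LYP-D3(BJ)/def2-SVP to B3LYP-D3(BJ)/6-31G(d)//B3LYP-D3(BJ)/def2-SVP, in electronic energy in the gas phase, raises the barrier, counted from the reactant at its lowest located minimum, by 2.3 kcal/mol. Then going from B3LYP-D3(BJ)/def2-SVP to M06-2X/def2-TZVP//B3LYP-D3(BJ)/def2-SVP, in electronic energy in the gas phase, raises the barrier, counted from the reactant at its lowest located minimum, by 10.3 kcal/mol. Beside that stands the third: going from B3LYP-D3(BJ)/def2-SVP to ωB97X-D/def2-TZVP//B3LYP-D3(BJ)/def2-SVP, in electronic energy in the gas phase, raises the barrier, counted from the reactant at its lowest located minimum, by 10.4 kcal/mol.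

Solvent comes last. The barrier, counted from the reactant at its lowest located minimum, rises by 2.2 kcal/mol on the way from the gas phase into a conductor-like polarizable continuum model of acetonitrile, at B3LYP-D3(BJ)/def2-SVP, in electronic energy. In the second model of that solvent, the barrier, counted from the reactant at its lowest located minimum, rises by 2.1 kcal/mol on the way from the gas phase into the SMD (solvation model based on density) continuum model of acetonitrile, at B3LYP-D3(BJ)/def2-SVP, in electronic energy. For the other solvent, the barrier, counted from the reactant at its lowest located minimum, rises by 1.2 kcal/mol on the way from the gas phase into a conductor-like polarizable continuum model of toluene, at B3LYP-D3(BJ)/def2-SVP, in electronic energy. Its second model completes the set: the barrier, counted from the reactant at its lowest located minimum, moves by 0.8 kcal/mol on the way from the gas phase into the SMD (solvation model based on density) continuum model of toluene, at B3LYP-D3(BJ)/def2-SVP, in electronic energy: the two values count as about the same.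

Where does the step lead? The forecaster reasoned that the new H2-O8 bond and a conjugated double bond should outweigh the loss of C3-Se6 and H2-C2. It expected the step to run downhill.

The path closes with a -6.3 kcal/mol reaction energy in electronic energy between the minima at the two ends of the path at ωB97M-V/def2-TZVP//B3LYP-D3(BJ)/def2-SVP in the gas phase. The path also has a -9.4 kcal/mol reaction energy in electronic energy between the minima at the two ends of the path at B3LYP-D3(BJ)/def2-SVP in the gas phase. The step has a 0.0 kcal/mol reaction energy in electronic energy between the separate, relaxed molecules of the two sides at ωB97M-V/def2-TZVP//B3LYP-D3(BJ)/def2-SVP in the gas phase. The blind forecast of -9.0 kcal/mol for the reaction energy in electronic energy between the separate, relaxed molecules of the two sides at ωB97M-V/def2-TZVP//B3LYP-D3(BJ)/def2-SVP in the gas phase was 9.0 kcal/mol too low.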